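In the reactant `C[C@@:1]1(c2cccc(Cl)c2)[CH2:6][C:7](=O)[O:2]1`, C1 bears a methyl group and a chlorophenyl ring, with the chlorine meta to the point of attachment; C6 is a methylene carbon with two hydrogens; and C7 bears a carbonyl oxygen beside the ring oxygen O2. The reaction as drawn is `C[C@@:1]1(c2cccc(Cl)c2)[CH2:6][C:7](=O)[O:2]1>>C[C:1](c1cccc(Cl)c1)=[CH2:6].O=[C:7]=[O:2]`. As drawn, from left to right, this step is a loss of carbon dioxide from a beta-lactone ([2+2] cycloreversion to an alkene).

The ring of the reactant has four members, joined in the sequence C1, C6, C7, O2 and back to C1. C1 is a quaternary stereocentre: its four bonds go to the methyl carbon, to a carbon of the aryl ring, to C6 and to O2. O2 links C1 to C7, and C7 with its carbonyl oxygen makes up an ester group inside the ring. The aryl ring stands directly on C1 and lies outside the four-membered ring. The bonds C6-C7 and C1-O2 lie opposite each other in the ring, and both break. The other two ring bonds, C6-C1 and O2-C7, stay in place, and each rises to a double bond. No pair of atoms that is apart in the reactant becomes bonded. The methyl group, the aryl ring and the chlorine take part in none of these bond changes. In the alkene, C1 bears the methyl group, the aryl ring and a double bond to C6, which is now a methylene end, and the stereocentre is gone. In carbon dioxide, C7 bears two doubly bonded oxygens, O2 and the former carbonyl oxygen, and no carbon.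

Counted from the reactant at its lowest located minimum: electronic energies, gas phase, geometries from B3LYP-D3(BJ)/def2-SVP throughout. From B3LYP-D3(BJ)/def2-SVP to ωB97M-V/def2-TZVP this step's barrier goes from 31.5 kcal/mol to 38.2 kcal/mol: by +6.7 kcal/mol. The class's own record, 166 steps computed alike: a median move of +6.4 kcal/mol, eight of ten from +4.3 kcal/mol to +8.0 kcal/mol: this step lies inside that span. The barrier at B3LYP-D3(BJ)/def2-SVP with the class's median added came within 2.1 kcal/mol of the barrier at ωB97M-V/def2-TZVP in eight of ten or more of these steps: allow for as much on a next step of the class. This step's own sum, 37.9 kcal/mol, misses its barrier at ωB97M-V/def2-TZVP by 0.3 kcal/mol: within the allowance.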